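We have two bonds to deal with on the board, `CC(C)(C)C1([S@@H+:4][SiH2-:2])CC1>>CC(C)(C)C1([S:4][SiH3:2])CC1`: Si2-H4 forms and S4-H4 breaks. As drawn, from left to right, this step is a shift of a hydrogen from sulfur to silicon in the Lewis adduct of a silylene with a single thiol molecule, the second half of the insertion into the S-H bond, computed in the gas phase.

Let us look at what surrounds the reacting atoms. S4 is bonded to H4, to Si2 and to a ring carbon, and Si2 carries two further hydrogens. The left side is drawn with a positive formal charge on S4 and a negative one on Si2, and the right side carries neither. The substituent is a three-membered carbon ring, and the ring carbon that holds the sulfur also holds a tert-butyl group.

That leaves us a handful of open questions. How long are the two bonds at the saddle point, and how far has each come? Where does that point lie between reactant and product? What becomes of the drawn charges? How high is the pass, and where does the step end?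

Let us take the lengths to begin with. Our yardsticks are S4-H4 measuring 1.35 Å at the reactant end of the path and Si2-H4 measuring 1.49 Å at the product end of the path. For the saddle point, the optimised structure has lengths of 1.65 Å for Si2-H4 and 1.63 Å for S4-H4 at the transition state, and the calculation finds a single imaginary frequency of 867i cm-1. Which bond carries the motion across the saddle? Si2-H4 makes up 32% of the stretching of the two forming and breaking bonds in the imaginary mode, and S4-H4 makes up 68% of the stretching of the two forming and breaking bonds in the imaginary mode.

Now we turn to progress along the path, and a word on our terms comes in here: by bond order is meant the Wiberg bond order in the IAO basis, by charge the IAO charge, at B3LYP-D3(BJ)/def2-SVP. Si2-H4 has made 58% of its change in bond order at the transition state, and S4-H4 has made 57% of its change in bond order. Which of the two has come further? At the transition state, Si2-H4 and S4-H4 are about equally far along, with a synchronicity of 1.00 at the transition state. This is a central transition state, and along the path the bonds change in one stage. Si2-S4, drawn single on both sides, shows an Si2-S4 bond order of 0.78 at the transition state.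

Next come the charges, atom by atom. On the silicon we have a charge of -0.07 e on Si2 at the reactant end of the path beside a charge of 0.17 e on Si2 at the transition state. The sulfur pairs a charge of 0.22 e on S4 at the reactant end of the path with a charge of -0.03 e on S4 at the transition state. And the travelling hydrogen has a charge of 0.10 e on H4 at the reactant end of the path beside a charge of 0.05 e on H4 at the transition state.

That brings us to the energies, and we need our convention on the board: unless the sentence names something else, read every energy as free energy (low modes after Grimme, 1 atm) at ωB97M-V/def2-TZVP on geometries from B3LYP-D3(BJ)/def2-SVP in the gas phase and every barrier as measured from the reactant at its lowest located minimum. How high is the pass? The calculation gives a 19.4 kcal/mol barrier at ωB97M-V/def2-TZVP//B3LYP-D3(BJ)/def2-SVP in the gas phase, in free energy (low modes after Grimme, 1 atm), above the reactant at its lowest located minimum. And where does the step end? The path closes with a -42.5 kcal/mol reaction energy at ωB97M-V/def2-TZVP//B3LYP-D3(BJ)/def2-SVP in the gas phase, in free energy (low modes after Grimme, 1 atm), between the reactant and the product, each at its lowest located minimum.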